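You have the step in front of you, `[O:5]=[CH2:3].C[CH2:1][O:6]OO>>C[CH2:1][O:5][CH2:3][O:6]OO`: which bonds among C1, C3, O5 and O6 have to be made, and which broken? In this step, as in every member of its class, two carbon-oxygen bonds form, a carbon-oxygen bond breaks and a carbon-oxygen double bond becomes a single bond; the members are steps that start from two molecules, all from a public data set and recomputed here. Membership goes by the changing bonds and by which of them share an atom, not by what else the molecules bear; the largest member has 10 non-hydrogen atoms. What are the two molecules? One is formaldehyde: C3 bears two hydrogens and is double-bonded to O5, and that is all it bears. The other is ethyl hydrotrioxide: C1 is a methylene carbon that bears a methyl group and two hydrogens, and its remaining bond goes to O6, one end of an unbranched chain of three oxygens with a hydrogen at its other end. Now the labels. The new bonds are C3-O6 and C1-O5. The C1-O6 bond breaks. The C3-O5 bond drops to a single bond. Which atoms trade partners? O6 trades C1 for C3, and C1 takes up O5 in its place. At the saddle point C1, O6, C3 and O5 form a ring of four atoms. What is new in the product? O5 is now an ether oxygen linking C1 and C3. C3 bears O5, O6 and two hydrogens, and C1 bears O5, the methyl group and two hydrogens. Geometries from B3LYP-D3(BJ)/def2-SVP; on them electronic energies in the gas phase, barriers from the separated molecules. This step's barrier reads 59.6 kcal/mol at B3LYP/def2-SVP and 56.3 kcal/mol at B3LYP-D3(BJ)/def2-SVP, a move by -3.3 kcal/mol. Of its class 102 steps are computed alike: for them that move has a median of -4.5 kcal/mol, and eight of ten lie between -6.0 kcal/mol and -3.7 kcal/mol: this step lies over the upper end of that span. For a next step computed alike expect the barrier at B3LYP-D3(BJ)/def2-SVP within 1.5 kcal/mol of its barrier at B3LYP/def2-SVP plus the class's median: the sum lay that near in eight of ten or more of the steps counted. Taken as it is, this step's barrier at B3LYP/def2-SVP misses the one at B3LYP-D3(BJ)/def2-SVP by 3.3 kcal/mol; adding the median gives 55.1 kcal/mol and leaves 1.2 kcal/mol: within the allowance; the allowance is the greater distance from the median to an end of the span, so a step past the end nearer the median may still lie within it. The 102 steps counted include this step.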